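Which bonds have to be made and broken in `C/[CH:1]=[CH:8]/[CH-:6][N+:4]#[C:7]c1ccco1>>C[C@@H:1]1[CH:8]=[CH:6][N:4]=[C:7]1c1ccco1`? C7 and C1 have to join, so C7-C1 forms, and no bond of the drawing breaks. C8-C1 drops to a single bond, N4-C7 drops to a double bond and C6-C8 rises to a double bond. The negative charge drawn on C6 and the positive charge drawn on N4 are gone from the product, which carries no formal charge. The new bond closes a five-membered ring of C1, C8, C6, N4 and C7, with the methyl group on C1 and the oxygen-containing ring on C7.

The step drawn here, read from left to right, is a 1,5-electrocyclisation of a C-vinyl nitrile ylide.

At which level was the path between these two structures found? The saddle point and the minima on both sides were optimised at B3LYP-D3(BJ)/def2-SVP in the gas phase. Every other level here is a single point on those geometries.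

How high is the barrier, and how far does the number differ from level to level? One convention comes first: unless something else is named, barriers are counted from the minimum at the reactant end of the path and given in electronic energy, in the gas phase, at B3LYP-D3(BJ)/def2-SVP.

What does going to B3LYP/6-31G(d) do to the barrier? Set against B3LYP-D3(BJ)/def2-SVP, B3LYP/6-31G(d)//B3LYP-D3(BJ)/def2-SVP moves the barrier, counted from the minimum at the reactant end of the path, by 0.0 kcal/mol: the two values count as about the same; both barriers are in electronic energy in the gas phase.

The same basis set carries the next level, B3LYP-D3(BJ)/6-31G(d): what does going there do? Set against B3LYP-D3(BJ)/def2-SVP, B3LYP-D3(BJ)/6-31G(d)//B3LYP-D3(BJ)/def2-SVP lowers the barrier, counted from the minimum at the reactant end of the path, by 1.8 kcal/mol; both barriers are in electronic energy in the gas phase.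

Then comes another functional on that basis set: what does going to M06-2X/6-31G(d) do? Set against B3LYP-D3(BJ)/def2-SVP, M06-2X/6-31G(d)//B3LYP-D3(BJ)/def2-SVP moves the barrier, counted from the minimum at the reactant end of the path, by 0.4 kcal/mol: the two values count as about the same; both barriers are in electronic energy in the gas phase.

With the shifts told, what are the barriers themselves? On the geometries optimised at B3LYP-D3(BJ)/def2-SVP, the saddle point's and those of the minima on both sides, the barrier in electronic energy above the minimum at the reactant end of the path in the gas phase comes to 11.3 kcal/mol at B3LYP-D3(BJ)/def2-SVP, 11.3 kcal/mol at B3LYP/6-31G(d), 9.5 kcal/mol at B3LYP-D3(BJ)/6-31G(d) and 10.9 kcal/mol at M06-2X/6-31G(d).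

What separates the two ends of the path? The level of the geometries gives a -39.4 kcal/mol reaction energy in electronic energy between the minima at the two ends of the path at B3LYP-D3(BJ)/def2-SVP in the gas phase. Next in the same order comes a -39.1 kcal/mol reaction energy in electronic energy between the minima at the two ends of the path at B3LYP/6-31G(d)//B3LYP-D3(BJ)/def2-SVP in the gas phase. Then stands a -41.7 kcal/mol reaction energy in electronic energy between the minima at the two ends of the path at B3LYP-D3(BJ)/6-31G(d)//B3LYP-D3(BJ)/def2-SVP in the gas phase. The remaining level gives a -47.9 kcal/mol reaction energy in electronic energy between the minima at the two ends of the path at M06-2X/6-31G(d)//B3LYP-D3(BJ)/def2-SVP in the gas phase.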